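In `CC(=O)[CH:1]=[N+:3]=[N-:7].CS(=O)(=O)[C:9]#[N:5]>>CC(=O)[C@H:1]1[N:3]=[N:7][N:5]=[C:9]1S(C)(=O)=O` the reacting carbon C1 bears a hydrogen and an acetyl group, whose carbonyl carbon is joined directly to C1, and the reacting carbon C9 bears a methylsulfonyl group, joined through its sulfur. As drawn, from left to right, this step is a 1,3-dipolar cycloaddition of a diazo compound to a nitrile.

The diazo compound, `CC(=O)[CH:1]=[N+:3]=[N-:7]`, offers a chain of three atoms, C1, N3 and N7. C1 is double-bonded to N3, and N3 is double-bonded to N7; N3 carries a formal positive charge and N7 a formal negative charge. The nitrile, `CS(=O)(=O)[C:9]#[N:5]`, offers two reacting atoms, C9 and N5, joined by a triple bond. N5 bears no group, and its one neighbour is C9. The sulfur on C9 also bears two oxygens and a methyl group, and this molecule carries no formal charge.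

Two bonds form, C1-C9 and N7-N5: the carbon end of the chain, C1, bonds to the carbon of the nitrile, C9, and the nitrogen end of the chain, N7, bonds to the nitrogen of the nitrile, N5. C1-N3 drops to a single bond. C9-N5, a triple bond in the nitrile, is drawn as a double bond in the product. N3-N7 is drawn as a double bond on both sides of the arrow. The acetyl and methylsulfonyl groups keep all their own bonds.

The product, `CC(=O)[C@H:1]1[N:3]=[N:7][N:5]=[C:9]1S(C)(=O)=O`, holds a new ring of C1, N3, N7, N5 and C9, with no formal charge on any ring atom. C1 now bears its hydrogen, its acetyl group, N3 and C9, and is drawn as a stereocentre; C9 bears the methylsulfonyl group, C1 and N5.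

In this class two molecules meet at the saddle point; level, geometries and harmonic frequencies: B3LYP-D3(BJ)/def2-SVP; ideal gases, 298.15 K, 1 atm each; barriers count from the separated molecules. Added here are the changes in zero-point energy and thermal enthalpy and the entropy term, which is minus the temperature times the change in entropy. 4.2 kcal/mol in electronic energy, 18.9 kcal/mol in free energy: a correction of +14.7 kcal/mol. By itself the entropy term is +14.1 kcal/mol: two molecules that moved freely are one unit at the saddle point, and that motion is now vibration. Four in five of 47 counted reactions of the class show a correction from +12.7 kcal/mol to +14.6 kcal/mol, median +13.9 kcal/mol; here it lies over that range. Among these reactions a correction of +13.9 kcal/mol brought the electronic barrier to the one in free energy, within a margin of 1.2 kcal/mol, in at least four cases in five. Here: 4.2 kcal/mol plus 13.9 kcal/mol makes 18.1 kcal/mol, against 18.9 kcal/mol computed: 0.8 kcal/mol apart, inside the margin; the margin is the longer of that range's two sides from the median, so a reaction beyond the end nearer the median can still lie inside it.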